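Look at `[O:8]=[N+:7]([O-:9])[C:1]1([CH:2]2CCC2)CCC1` and read it from left to right. What do you see? Two four-membered rings joined by a single carbon-carbon bond, and a nitro group on one of the ring carbons. That carbon is C1, and it carries N7 with the two oxygens O8 and O9. As drawn, N7 bears a formal positive charge and O9 a formal negative one. C1 holds no hydrogen. Its neighbour across the link is C2, which belongs to the second ring and holds one hydrogen, H2.

Now take the whole step as drawn: `C1C[C:1]([N+:7](=[O:8])[O-:9])([CH:2]2CCC2)C1>>[O:8]=[N:7][OH:9].C1C[C:1](=[C:2]2CCC2)C1`. The step drawn here, read from left to right, is a five-centre loss of nitrous acid from a nitroalkane.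

Which bonds must change? H2-O9 forms, H2-C2 breaks and C1-N7 breaks, and C2-C1 rises to a double bond. What leaves is `O=NO`, and what stays behind is `C1CC(=C2CCC2)C1`, with its two rings still in place.

How high is the saddle point of this step? And how far does that number differ from one level of theory to another? The saddle point and the minima on both sides were optimised at B3LYP-D3(BJ)/def2-SVP; each other level you meet here is a single point on those geometries. Unless something else is named, an energy here is an electronic energy at B3LYP-D3(BJ)/def2-SVP in the gas phase and a barrier is counted from the reactant at its lowest located minimum.

Start with the level that found the geometries: the step carries a 45.6 kcal/mol barrier in electronic energy above the reactant at its lowest located minimum at B3LYP-D3(BJ)/def2-SVP in the gas phase. What does a single point at another level give? The calculation yields a 50.7 kcal/mol barrier in electronic energy above the reactant at its lowest located minimum at M06-2X/6-311+G(d,p)//B3LYP-D3(BJ)/def2-SVP in the gas phase. The remaining single point brings a 54.7 kcal/mol barrier in electronic energy above the reactant at its lowest located minimum at M06-2X/6-31G(d)//B3LYP-D3(BJ)/def2-SVP in the gas phase.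

Now turn to the two ends of the step. The starting level assigns it a 29.8 kcal/mol reaction energy in electronic energy between the separate, relaxed molecules of the two sides at B3LYP-D3(BJ)/def2-SVP in the gas phase. The first single point assigns it a 27.6 kcal/mol reaction energy in electronic energy between the separate, relaxed molecules of the two sides at M06-2X/6-311+G(d,p)//B3LYP-D3(BJ)/def2-SVP in the gas phase. The second one assigns it a 31.2 kcal/mol reaction energy in electronic energy between the separate, relaxed molecules of the two sides at M06-2X/6-31G(d)//B3LYP-D3(BJ)/def2-SVP in the gas phase.

And what separates each barrier from the one at the level of the geometries? Take the single points in the order you just met them. For the first, going from B3LYP-D3(BJ)/def2-SVP to M06-2X/6-311+G(d,p)//B3LYP-D3(BJ)/def2-SVP, in electronic energy in the gas phase, raises the barrier, counted from the reactant at its lowest located minimum, by 5.1 kcal/mol. For the second, going from B3LYP-D3(BJ)/def2-SVP to M06-2X/6-31G(d)//B3LYP-D3(BJ)/def2-SVP, in electronic energy in the gas phase, raises the barrier, counted from the reactant at its lowest located minimum, by 9.1 kcal/mol.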